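Note to self on this one. The bonds to make in `C1CCC(/[CH:4]=[S+:2]/[O-:7])C1.CC(=O)[C:5]#[CH:1]>>CC(=O)[C:5]1=[CH:1][O:7][S:2][C@@H:4]1C1CCCC1` are C4-C5 and O7-C1: two new bonds, and nothing breaks outright as drawn. C4-S2 drops to a single bond. C5-C1 is a triple bond on the left and a double bond on the right.

Reading the left side: C4 carries the cyclopentyl ring and is double-bonded to S2, S2 has a formal plus charge, and O7 has a formal minus charge. In the alkyne, C5 carries the acetyl group and C1 is the terminal carbon with its hydrogen. On the right, C1, C5, C4, S2 and O7 make up a ring of five atoms.

The step drawn here, read from left to right, is a 1,3-dipolar cycloaddition of a sulfine (a thiocarbonyl oxide) to an alkyne.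

The saddle point and the minima on both sides were optimised at B3LYP-D3(BJ)/def2-SVP, and every other level here is a single point on those structures. At the saddle point the reacting atoms form a ring of five atoms. How high is the barrier at the level of the geometry? How far does that number differ at the other levels, and what does each level give for the reaction energy?

For the bookkeeping, energies are given in electronic energy at B3LYP-D3(BJ)/def2-SVP in the gas phase, unless something else is named, and a barrier is counted from the separated molecules. In the calculation, the step has a barrier in electronic energy above the separated molecules at B3LYP-D3(BJ)/def2-SVP in the gas phase that comes to 5.8 kcal/mol. From the two reactants to the product, the same calculation finds a -75.0 kcal/mol reaction energy in electronic energy between the separate, relaxed molecules of the two sides at B3LYP-D3(BJ)/def2-SVP in the gas phase.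

The next level changes the functional and keeps the basis set. A single point there gives the step a barrier in electronic energy above the separated molecules at PBE0-D3(BJ)/def2-SVP//B3LYP-D3(BJ)/def2-SVP in the gas phase that comes to 5.5 kcal/mol. For the two sides, this single point comes with a -82.4 kcal/mol reaction energy in electronic energy between the separate, relaxed molecules of the two sides at PBE0-D3(BJ)/def2-SVP//B3LYP-D3(BJ)/def2-SVP in the gas phase. Set against B3LYP-D3(BJ)/def2-SVP, PBE0-D3(BJ)/def2-SVP//B3LYP-D3(BJ)/def2-SVP moves the barrier, counted from the separated molecules, by 0.2 kcal/mol, which counts as about the same, both in electronic energy in the gas phase.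

The last level changes both functional and basis set. On the same structures, the step now has a barrier in electronic energy above the separated molecules at M06-2X/6-311+G(d,p)//B3LYP-D3(BJ)/def2-SVP in the gas phase that comes to 12.0 kcal/mol. The two sides come out with a -70.4 kcal/mol reaction energy in electronic energy between the separate, relaxed molecules of the two sides at M06-2X/6-311+G(d,p)//B3LYP-D3(BJ)/def2-SVP in the gas phase. Set against B3LYP-D3(BJ)/def2-SVP, M06-2X/6-311+G(d,p)//B3LYP-D3(BJ)/def2-SVP raises the barrier, counted from the separated molecules, by 6.3 kcal/mol, both in electronic energy in the gas phase. Outside that comparison, ωB97M-V/def2-TZVP, which benchmarks usually find more accurate, gives this step a barrier of 17.4 kcal/mol and a reaction energy of -60.3 kcal/mol on the same geometries.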